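When these two molecules close a ring, which carbon of the triple bond ends up on which end of the other partner?

Let us begin with the bonds, and with the two structures in front of us, `CC(C)/[CH:2]=[N+:3](/C)[CH2-:9]` and `C[C:4]#[CH:5]`. C2 and C9 each have to bond to C4 or C5. Read the atoms one at a time. C2 carries the isopropyl group, and C9 is a methylene end. N3, which carries a methyl group, sits between them. On the other molecule, C4 carries a methyl group and C5 carries a hydrogen. Two bonds form, and a five-membered ring closes, made up of C2, N3, C9 and the two carbons of the triple bond. As drawn, C2-N3 drops to a single bond, and C4-C5 goes from a triple bond to a double bond. No bond is drawn as lost outright.

There are two ways to pair these atoms, and that is the whole fork. One pairing forms C2-C5 and C9-C4, as in `CC(C)/[CH:2]=[N+:3](/C)[CH2-:9].C[C:4]#[CH:5]>>CC(C)[C@H:2]1[N:3](C)[CH2:9][C:4](C)=[CH:5]1`, and it leads to `C[C:4]1=[CH:5][C@@H:2](C(C)C)[N:3](C)[CH2:9]1`. We call it the substituted carbon at unsubstituted carbon path. The other pairing forms C2-C4 and C9-C5, as in `CC(C)/[CH:2]=[N+:3](/C)[CH2-:9].C[C:4]#[CH:5]>>CC(C)[C@@H:2]1[N:3](C)[CH2:9][CH:5]=[C:4]1C`, and it leads to `CC1=CCN(C)[C@H]1C(C)C`. We call it the substituted carbon at substituted carbon path.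

That leaves some open questions. How far has each new bond come at each transition state? How high is each barrier? Where do the charges on the reacting carbons stand? In both pairings, the reacting atoms form a ring of five atoms at the transition state.

We need one convention for the bonds and charges: the bond orders are of Wiberg's kind, in the IAO basis and the charges are IAO charges, at B3LYP-D3(BJ)/def2-SVP. Now take the new bonds of the one pairing. C2-C5 has covered 20% of the way to its product bond order at the transition state of the substituted carbon at unsubstituted carbon path, and C9-C4 has covered 20% of the way to its product bond order. Does either bond have the edge? At the transition state of the substituted carbon at unsubstituted carbon path, C2-C5 and C9-C4 are about equally far along.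

The other pairing comes next. C2-C4 has covered 19% of the way to its product bond order at the transition state of the substituted carbon at substituted carbon path, and C9-C5 has covered 22% of the way to its product bond order. The same question applies here. At the transition state of the substituted carbon at substituted carbon path, C9-C5 and C2-C4 are about equally far along.

Now we can turn to the energies, and the level is ωB97M-V/def2-TZVP//B3LYP-D3(BJ)/def2-SVP in the gas phase, the energies are given in electronic energy and a barrier is counted from the separated molecules, unless something else is named. How high is each barrier from the common zero of the separated molecules? From the substituted carbon at unsubstituted carbon path to the substituted carbon at substituted carbon path the barrier in electronic energy above the separated molecules at ωB97M-V/def2-TZVP//B3LYP-D3(BJ)/def2-SVP in the gas phase goes up by 1.4 kcal/mol, from 2.3 kcal/mol to 3.7 kcal/mol. Which path does that gap single out? The substituted carbon at unsubstituted carbon path is favoured over the substituted carbon at substituted carbon path, of the paths computed.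

What can we say about the two transition states themselves? Where do they stand along their paths? The transition state is early in both paths. And what about the charge on the carbon that carries the isopropyl group? The charge on C2 at the transition state of the substituted carbon at unsubstituted carbon path, -0.13 e, and that at the transition state of the substituted carbon at substituted carbon path, -0.15 e, are about the same. Beyond C2, the calculation has a charge of -0.33 e on C9 at the transition state of the substituted carbon at unsubstituted carbon path, a charge of -0.28 e on C5 and a charge of -0.06 e on C4. The other pairing shows a charge of -0.31 e on C9 at the transition state of the substituted carbon at substituted carbon path, a charge of -0.27 e on C5 and a charge of -0.07 e on C4.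

What about the two ring products, counted from the separated molecules? The reaction energy in electronic energy between the separate, relaxed molecules of the two sides at ωB97M-V/def2-TZVP//B3LYP-D3(BJ)/def2-SVP in the gas phase on the substituted carbon at unsubstituted carbon path, -86.2 kcal/mol, and that on the substituted carbon at substituted carbon path, -85.8 kcal/mol, are about the same.

One more pair of numbers belongs beside the gap. For comparison, the calculation also has a barrier on the substituted carbon at unsubstituted carbon path of -0.2 kcal/mol in electronic energy above the separated molecules at B3LYP-D3(BJ)/def2-SVP in the gas phase. Next to it stands a barrier on the substituted carbon at substituted carbon path of 0.8 kcal/mol in electronic energy above the separated molecules at B3LYP-D3(BJ)/def2-SVP in the gas phase.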